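Start with what the drawings alone allow. One partner, `FC(F)(F)[C:8]#[N+:2][O-:6]`, is a chain of three reacting atoms: C8 carries the trifluoromethyl group and is triply bonded to N2, N2 bears the formal positive charge, and the terminal O6 bears the formal negative charge. The other partner, `CC(=O)O[CH:7]=[C:9](C)C`, holds the double bond C9-C7. C7 carries one hydrogen and the oxygen of the acetate group; C9 carries two methyl groups. The product is `CC(=O)O[C@@H:7]1[O:6][N:2]=[C:8](C(F)(F)F)[C:9]1(C)C`, a ring of five atoms as drawn, in which C7 is a stereocentre and C9 has four carbon neighbours.

What has to happen can be read off by comparing the two sides. C8-C9 forms. O6-C7 forms. C8-N2 drops to a double bond, and C9-C7 drops to a single bond. The reacting atoms make a ring of five at the transition state.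

The drawings leave several things open, and a sceptic takes none of them on trust. How high is the barrier? Where on the path does the transition state lie? Do the two new bonds close in step, or one after the other? Each of these needs a number or a computed fact.

Two conventions must be fixed, or the numbers mean nothing. For the energies, what follows is electronic energy at B3LYP-D3(BJ)/def2-SVP in the gas phase wherever nothing else is named, with each barrier counted from the complex of the two partners. For the bonding, bond orders are Wiberg bond orders in the IAO basis and charges are IAO charges.

Begin at the reactant end of the path and look at the two gaps that have to close, carbon to carbon and oxygen to carbon. In the calculation, at 4% of the stretch of the path in which the bonds change the electronic energy at B3LYP-D3(BJ)/def2-SVP in the gas phase is 12.5 kcal/mol above the complex of the two partners, with C8-C9 at 2.52 Å (bond order 0.07), O6-C7 at 2.64 Å (0.05).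

The next thing to know is where the top of the hill stands. On the computed path, the transition state comes at 25% of the stretch of the path in which the bonds change. By the bonding criterion, judged by how far the bond changes have come, the transition state is early. Its height is the following question, and the optimised saddle point corresponds to a 16.4 kcal/mol barrier in electronic energy above the complex of the two partners at B3LYP-D3(BJ)/def2-SVP in the gas phase. A single method is one witness only. A second one, applied to the same geometries, gives a 19.7 kcal/mol barrier in electronic energy above the complex of the two partners at ωB97M-V/def2-TZVP//B3LYP-D3(BJ)/def2-SVP in the gas phase.

Now the sequence of the two closures. Is there a pause anywhere on the way? According to the bond orders, along the path the bonds change in one stage. As for which closure comes first, along the path O6-C7 lags behind C8-C9. How is that order pinned down? For the carbon-carbon closure, C8-C9 reaches half of its change at 38% of the stretch of the path in which the bonds change. For the oxygen-carbon closure, O6-C7 reaches half of its change at 56% of that stretch.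

What remains is the product end, where the same two contacts are to be inspected once again, along with the energy: at 96% of the stretch of the path in which the bonds change the electronic energy at B3LYP-D3(BJ)/def2-SVP in the gas phase is 32.5 kcal/mol below the complex of the two partners, with C8-C9 at 1.56 Å (bond order 0.95), O6-C7 at 1.62 Å (0.81).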